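`C[C:7]#[N+:2][S-:1].C[C:9]1=[CH:3]CCCC1=O`

Let us start with what stays put in both reactions. The ring partner is `C[C:9]1=[CH:3]CCCC1=O` each time, with a methyl group on C9, a hydrogen on C3, and the ketone carbon right beside C9. The other molecule brings a chain of carbon, nitrogen and sulfur, and its two ends add across the ring double bond: C7-C3 forms, S1-C9 forms, C7-N2 drops from a triple to a double bond, and C3-C9 drops to a single bond. A new ring through S1, N2, C7, C3 and C9 ends up fused to the carbon ring at C3-C9, in `C[C:7]1=[N:2][S:1][C@:9]2(C)C(=O)CCC[C@H:3]12` and in `C[C@@]12SN=C(C(F)F)[C@@H]1CCCC2=O` alike.

Now for what we change: one group on C7. In `C[C:7]#[N+:2][S-:1]` that group is methyl, and in `FC(F)[C:7]#[N+:2][S-:1]` it is difluoromethyl. The group stands directly on an atom that gains a bond. S1 sits at the other end of the chain, with N2 between it and C7.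

Let us put the open questions on the board. What does this swap do to the barrier? What happens at C7 at the transition state, and does anything reach S1?

Unless something else is named, an energy here is an electronic energy at ωB97M-V/def2-TZVP on geometries from B3LYP-D3(BJ)/def2-SVP in the gas phase, and a barrier is counted from the separated molecules. For our pair, the calculation tells us that from the difluoromethyl member to the methyl member the barrier in electronic energy above the separated molecules at ωB97M-V/def2-TZVP//B3LYP-D3(BJ)/def2-SVP in the gas phase goes up by 4.7 kcal/mol, from 4.4 kcal/mol to 9.1 kcal/mol.

Next we look at each transition state in turn. By bond order is meant the Wiberg bond order in the IAO basis, by charge the IAO charge, at B3LYP-D3(BJ)/def2-SVP. We begin at C7, the atom that carries the group we changed. Here the charge on C7 at the transition state of the difluoromethyl member, 0.05 e, is more negative than that at the transition state of the methyl member, 0.12 e.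

Then we walk along the chain to S1, the atom heading for C9. At this end, the charge on S1 at the transition state of the difluoromethyl member, 0.06 e, is more positive than that at the transition state of the methyl member, 0.02 e.

How far have the two new bonds come at this point, and what do the two ring carbons carry? The two members are about the same in the share of its change in bond order that C7-C3 has made, the share of its change in bond order that S1-C9 has made, the charge on C3 and the charge on C9, all at the transition state.

Where does each saddle point stand along its path? The transition state is early in both members.

Where does the step end for each member? In the calculation, the reaction energy in electronic energy between the separate, relaxed molecules of the two sides at ωB97M-V/def2-TZVP//B3LYP-D3(BJ)/def2-SVP in the gas phase for the methyl member, -45.6 kcal/mol, is higher than that for the difluoromethyl member, -56.6 kcal/mol.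

Let us come back to the barriers once more, and put the geometry calculation on the board beside them. There, the barrier in electronic energy above the separated molecules at B3LYP-D3(BJ)/def2-SVP in the gas phase for the methyl member, 3.1 kcal/mol, is higher than that for the difluoromethyl member, -2.5 kcal/mol.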